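Student: What is the barrier of this step: `Fc1cc2c(-c3cn(c(=O)c(NC[C@@H]4CCCO4)n3)C)c[nH]c2[n:2]c1.c1(ccc(cc1)[CH2:1][Br:3])F>>c1cc(ccc1[CH2:1][n+:2]1c2[nH]cc(-c3cn(C)c(c(n3)NC[C@@H]3CCCO3)=O)c2cc(c1)F)F.[Br-:3]`?

Tutor: Begin with the bonds. N2-C1 forms and C1-Br3 breaks. C1 is the methylene carbon of the fluorobenzyl bromide, and N2 is a nitrogen in a six-membered ring of the substrate. In the product N2 bears a formal positive charge, and Br3 stands alone as bromide. As drawn, the step is a displacement of halide from an alkyl halide by a pyridine-type ring nitrogen.

Your question hides several others. How high does the saddle point lie? Which kind of energy gives that height? And where does the count begin?

To put a first number down, fix the setting: gas-phase electronic energy is meant, measured from the isolated molecules, except where stated. Both energies and geometries were taken from OrbMol v2, a neural network potential. In that setting the saddle point of this step lies at a barrier of 24.6 kcal/mol, in electronic energy, above the separate molecules. A single initial conformer lies behind the barrier.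

Now leave bare electronic energy and turn to free energy, with its low modes after Grimme. In that treatment each vibration's entropy lies between that of a harmonic oscillator and that of a free rotor, and the softer the vibration, the closer to the rotor, while zero-point energy and enthalpy stay harmonic. The same saddle point then carries a barrier of 38.7 kcal/mol, in free energy (298 K and 1 atm, low modes treated after Grimme), above the separate molecules. The barrier from the isolated molecules rises by 14.1 kcal/mol once free energy replaces electronic energy.

The count itself comes next. The substrate and the fluorobenzyl bromide offer two zeros: the two molecules apart, and the pair that they form. For the second of these, the computation yields a barrier of 29.3 kcal/mol, in electronic energy, above the complex of the two partners. The electronic barrier is 4.7 kcal/mol higher from the partners' complex than from the isolated molecules. The same saddle point also comes to a barrier of 30.6 kcal/mol, in free energy, above the partners' complex. The potential was built to copy ωB97M-V in def2-TZVPD.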